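The amide `C#CC(=O)NCC` falls apart in one step into three small molecules: `C#[C:9][C:3](=O)[NH:2][CH2:5][CH3:8]>>[CH2:8]=[CH2:5].C#[CH:9].O=[C:3]=[NH:2]`. How high is the barrier of this step, and what is its reaction energy? For the convention of the answer, barriers are counted from the minimum at the reactant end of the path; unless something else is named they are given in electronic energy, in the gas phase, at B3LYP-D3(BJ)/def2-SVP.

Which bonds change? The drawn structures show that H8 leaves the methyl carbon C8 and ends on the alkynyl carbon C9. C8-H8 breaks and C9-H8 forms. C5-N2 breaks, which frees the two carbons of the ethyl group as `C=C`. C3-C9 breaks, which frees `C#C` and leaves `N=C=O`.

What kind of transition state is this? H8, C8, C5, N2, C3 and C9 follow one another in the molecule, so the hydrogen closes a ring of six reacting atoms as it moves across.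

How high would one set the barrier from the structures alone? The forecaster reasoned that three single bonds break while only one forms, so the cost should be high. It thought that an unactivated methyl group would give up its hydrogen reluctantly, and that the alkynyl carbon would be a poor place to receive it. The forecaster argued that the lone pair on nitrogen and the carbonyl group should help somewhat. It concluded that the value should lie among those of thermal fragmentations of this kind, somewhat raised.

For the climb to the saddle point the calculation gives a barrier of 99.8 kcal/mol in electronic energy above the minimum at the reactant end of the path at B3LYP-D3(BJ)/def2-SVP in the gas phase. Set against this, the blind forecast of 56.0 kcal/mol for the barrier in electronic energy above the minimum at the reactant end of the path at B3LYP-D3(BJ)/def2-SVP in the gas phase lies 43.8 kcal/mol under the calculated value.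

Where is the hydrogen at the saddle point? The forecaster expected it roughly midway between its two carbons. It reasoned that the other two breaking bonds would trail, so the new bond to hydrogen should be partly made to compensate.

The optimised structure has C9-H8 measuring 1.29 Å at the transition state and C8-H8 measuring 1.46 Å. The forecast of 1.42 Å for C9-H8 is 0.13 Å longer than the calculated value and counts as a hit. On the side of the methyl carbon, the forecast of 1.38 Å for C8-H8 is 0.08 Å shorter than the calculated value and counts as a hit.

How far are the two skeletal bonds? Here charges are IAO charges and bond orders are Wiberg bond orders in the IAO basis. In the computed saddle point, the bond order of C3-C9 at the transition state, 0.66, is larger than that of C5-N2, 0.33.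

The answer: a barrier of 99.8 kcal/mol in electronic energy above the minimum at the reactant end of the path at B3LYP-D3(BJ)/def2-SVP in the gas phase; a reaction energy of 37.2 kcal/mol in electronic energy between the minima at the two ends of the path at B3LYP-D3(BJ)/def2-SVP in the gas phase. For steps of this kind the more reliable ωB97M-V/def2-TZVP puts the barrier about 8 kcal/mol higher than B3LYP-D3(BJ)/def2-SVP does, which would make it about 108 kcal/mol for this step.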